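The bonds to be made and broken can be read from the labelled reaction, `c1coc([C:7](c2ncco2)=[CH:4][CH2:5][N:2]=[N+:3]=[N-:1])n1>>c1coc([C:7](c2ncco2)([N:1]=[N+:3]=[N-:2])[CH:4]=[CH2:5])n1`: N1-C7 forms and N2-C5 breaks. As drawn, from left to right, this step is a [3,3]-sigmatropic shift of an allylic azide (Winstein rearrangement). The reactant, `[N-:1]=[N+:3]=[N:2][CH2:5][CH:4]=[C:7](c1ncco1)c1ncco1`, is an open chain of three carbons, C5, C4 and C7, with an azide group on C5 and a double bond between C4 and C7. The product, `[CH2:5]=[CH:4][C:7]([N:1]=[N+:3]=[N-:2])(c1ncco1)c1ncco1`, is an isomer of the reactant, with the azide group on C7 and a double bond between C5 and C4. In the reactant, the atoms N1, N3, N2, C5, C4 and C7 stand in that order along one unbranched chain. The new bond N1-C7 joins the two ends of this chain, and N2-C5, the bond that is lost, is its middle link. C5-C4 rises to a double bond and C4-C7 drops to a single bond. In the reactant N2 is the azide nitrogen bonded to carbon, and N1 is the outer nitrogen, with the formal negative charge. In the product the two have exchanged places: N1 is the nitrogen bonded to carbon, now C7, and N2 is the outer nitrogen with the formal negative charge. C7 carries two oxazole rings, each joined through the ring carbon flanked by oxygen and nitrogen, and no hydrogen; C5 carries two hydrogens and C4 one. With N1 attached, C7 is a quaternary carbon in the product. A reaction energy here is the product side's energy less the reactant side's, taken between the reactant and the product, each at its lowest located minimum; the class is one in which one molecule becomes another; a single level serves throughout, B3LYP-D3(BJ)/def2-SVP in the gas phase, for geometries and harmonic frequencies too. For this step the calculation gives a reaction energy of 11.5 kcal/mol in electronic energy and of 10.4 kcal/mol with zero-point energy: its correction is -1.1 kcal/mol. The correction is a change in zero-point energy, the energy that every vibration keeps even at absolute zero: no molecule is gained or lost here, so the correction reflects stiffer or softer vibrations, not more or fewer of them. Leaving the class aside and counting all 14,077 computed steps in which one molecule becomes another, none larger than 26 non-hydrogen atoms, the correction has a median of 0.0 kcal/mol, and four in five lie between -0.9 kcal/mol and +1.8 kcal/mol; a step of an unknown class can go by its electronic reaction energy alone, give or take 1.8 kcal/mol. In this class by itself 108 steps are counted: a median correction of -0.5 kcal/mol, with four in five from -0.9 kcal/mol to -0.3 kcal/mol; this step lies under that range. On a further step of the class the estimate of the reaction energy with zero-point energy is its electronic reaction energy less 0.5 kcal/mol, give or take 0.4 kcal/mol (how far that range reaches from its median); the two margins come from how far the corrections scatter; the error of the level itself is in neither. On this step the coarser rule adds nothing: 11.5 kcal/mol against 10.4 kcal/mol computed, 1.1 kcal/mol apart, inside the coarser rule's margin of 1.8 kcal/mol. The class's rule, worked likewise: 11.5 kcal/mol less 0.5 kcal/mol gives 11.0 kcal/mol, 0.6 kcal/mol from the computed 10.4 kcal/mol, outside the class's margin of 0.4 kcal/mol; the nearer estimate is the class's.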